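`[N-:9]=[N+:1]=[O:3].C[C:6]#[C:8]c1ccoc1`

How high is the barrier to making O3-C6 and N9-C8 in `[N-:9]=[N+:1]=[O:3].C[C:6]#[C:8]c1ccoc1>>C[c:6]1[o:3][n:1][n:9][c:8]1-c1ccoc1`? As drawn, from left to right, this step is a 1,3-dipolar cycloaddition of nitrous oxide to an alkyne. O3-C6 and N9-C8 have to be made, and no bond breaks outright; C6-C8, a triple bond in the alkyne, gives up order, as do O3-N1 and N1-N9 in the chain of nitrous oxide. Nitrous oxide is a chain of three atoms, N9, N1 and O3, drawn with two double bonds, a formal negative charge on the terminal N9 and a formal positive charge on the central N1. Its two ends, O3 and N9, are the atoms that take up the new bonds. The alkyne has no hydrogen on either triple-bond carbon: C6 bears a methyl group, and C8 bears a furan ring, joined through a ring carbon that is not adjacent to the ring oxygen. The product is an uncharged five-membered ring of O3, N1, N9, C8 and C6, with the methyl group and O3 on C6, the furan ring and N9 on C8. Geometries from B3LYP-D3(BJ)/def2-SVP; on them electronic energies in the gas phase, barriers from the separated molecules. The barrier of this step: 32.3 kcal/mol at M06-2X/def2-TZVP; 29.0 kcal/mol at ωB97M-V/def2-TZVP; the move, -3.3 kcal/mol. Computed alike, 119 steps of its class show a median move of -3.2 kcal/mol; eight of ten moves range from -3.5 kcal/mol to -3.0 kcal/mol: this step lies inside that span. The class's median added to the barrier at M06-2X/def2-TZVP estimates the barrier at ωB97M-V/def2-TZVP for a next step computed alike, 0.3 kcal/mol being the allowance: in the class itself that held for eight of ten or more of the steps. Before anything is added, this step's two barriers stand 3.3 kcal/mol apart; the class's median added gives a sum of 29.1 kcal/mol, 0.1 kcal/mol away: within the allowance. This step is itself among the 119 steps counted.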